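Start with the groups that sit on the reacting atoms, in the reaction as drawn: `Fc1ccc([C:4]#[N+:5][O-:2])cc1.C[C:9]#[C:7]C(F)(F)F>>C[c:9]1[o:2][n:5][c:4](-c2ccc(F)cc2)[c:7]1C(F)(F)F`.

As drawn, from left to right, this step is a 1,3-dipolar cycloaddition of a nitrile oxide to an alkyne.

What do you have on the left? The nitrile oxide `[O-:2][N+:5]#[C:4]c1ccc(F)cc1` is a chain of three atoms, C4, N5 and O2. C4 carries a para-fluorophenyl ring, N5 a formal positive charge and O2 a formal negative charge. Its partner is the alkyne `C[C:9]#[C:7]C(F)(F)F`, and the two ends of its triple bond differ: C9 carries a methyl group, C7 a trifluoromethyl group.

And on the right? You have one neutral molecule, the isoxazole `Cc1onc(-c2ccc(F)cc2)c1C(F)(F)F`, whose ring has five atoms.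

Which bonds are new? There are two. C4-C7 forms, joining the carbon that bears the para-fluorophenyl ring to the carbon that bears the trifluoromethyl group. O2-C9 forms, joining the oxygen of the nitrile oxide to the carbon that bears the methyl group.

Which bonds are gone? None: every connection on the left is still there on the right, though two of them are drawn differently. C4-N5, a triple bond in the nitrile oxide, is a double bond in the ring when you draw the ring with alternating bonds. C7-C9, a triple bond in the alkyne, is a double bond in that same drawing. What about the formal charges at N5 and O2? The isoxazole as drawn carries none.

The class is one in which two molecules become one; geometries, harmonic frequencies and energies are all computed at B3LYP-D3(BJ)/def2-SVP in the gas phase; the two reaction energies told here are taken between the separate, relaxed molecules of the two sides, as the product side's energy less the reactant side's; free energies are for ideal gases at 298.15 K, each species at 1 atm.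

This step's reaction energy: -83.9 kcal/mol in electronic energy, -66.2 kcal/mol in free energy; the correction is +17.7 kcal/mol.

+14.7 kcal/mol is the entropy term by itself: two freely moving molecules have become one, which trades translation and rotation for vibration; zero-point energy and thermal enthalpy make up the other +3.0 kcal/mol of the correction.

Taking every class together, over 22,021 computed steps in which two molecules become one, none larger than 28 non-hydrogen atoms, the middle one of the corrections is +18.1 kcal/mol; four in five stay between +16.1 kcal/mol and +19.7 kcal/mol; a step of an unknown class can go by this: add 18.1 kcal/mol to its electronic reaction energy, give or take 2.0 kcal/mol. That margin comes from the classes counted, most of them cycloadditions, and does not hold for every class: many steps that join two molecules add only about 15 kcal/mol.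

Counting this class alone, 231 steps give a median correction of +18.6 kcal/mol, four in five between +17.1 kcal/mol and +20.4 kcal/mol; this step's own correction lies inside that range.

To estimate the reaction energy in free energy of a further step of this class, add 18.6 kcal/mol to its electronic reaction energy and allow 1.8 kcal/mol, as far as that range reaches from the median; the margins told here describe the correction's spread, not the reaction energy's accuracy.

For this step the count of molecules alone leads to -65.8 kcal/mol, the calculation to -66.2 kcal/mol: a gap of 0.4 kcal/mol, inside the count's margin of 2.0 kcal/mol.

With the class known, -83.9 kcal/mol plus 18.6 kcal/mol comes to -65.3 kcal/mol, which leaves 0.9 kcal/mol to the computed -66.2 kcal/mol, inside the class's margin of 1.8 kcal/mol; of the two the rule by the count of molecules lands nearer.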